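`O=C(C1CC1)[C@H]1C[C@H:7]2[CH:4]=[CH:2][C@@H:6]1[N:1]=[N:9]2`

A methine carbon carrying a cyclopropyl ketone group stands next to C6, and a methylene stands next to C7, in the reaction as drawn: `O=C(C1CC1)[C@H]1C[C@H:7]2[CH:4]=[CH:2][C@@H:6]1[N:1]=[N:9]2>>O=C(C1CC1)[C@H]1C[CH:7]=[CH:4][CH:2]=[CH:6]1.[N:9]#[N:1]`. As drawn, from left to right, this step is a retro-Diels-Alder loss of dinitrogen from the bridged adduct of an azine and an alkene or allene. The reactant, `O=C(C1CC1)[C@H]1C[C@H:7]2[CH:4]=[CH:2][C@@H:6]1[N:1]=[N:9]2`, has a six-membered carbocycle made up of C6, C2, C4, C7, the methylene and the methine carbon. Across this ring, N1 and N9 form a bridge with a nitrogen-nitrogen double bond, N1 on C6 and N9 on C7. The ring also holds a carbon-carbon double bond between C2 and C4, and C6 and C7 each carry one hydrogen. Two bonds break, C7-N9 and N1-C6. The two nitrogen atoms leave as dinitrogen, `[N:9]#[N:1]`, and N9-N1 rises to a triple bond. The carbocycle remains as `O=C(C1CC1)[C@@H]1[CH:6]=[CH:2][CH:4]=[CH:7]C1`. In it, C7-C4 rises to a double bond, C6-C2 rises to a double bond, and C2-C4 drops to a single bond.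

The two barriers told here count from the reactant at its lowest located minimum; in this class one molecule passes through the saddle point; all at B3LYP-D3(BJ)/def2-SVP in the gas phase, the geometries and harmonic frequencies too. The zero-point energy is the vibrational energy left at absolute zero; the saddle point's share less the starting point's is added to the electronic barrier. This step shows 6.5 kcal/mol as electronic barrier and 4.7 kcal/mol with zero-point energy, hence a correction of -1.8 kcal/mol. The median of the corrections over 562 counted steps of this class is -1.9 kcal/mol; between -2.0 kcal/mol and -1.7 kcal/mol lie four of five; the step told here lies inside that range. The rule to carry over: electronic barrier less 1.9 kcal/mol gives the barrier with zero-point energy, within 0.2 kcal/mol for at least four in five counted steps. 6.5 kcal/mol less 1.9 kcal/mol leaves 4.6 kcal/mol; computed: 4.7 kcal/mol; the gap, 0.1 kcal/mol, lies inside the margin.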